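`[CH:6]#[N+:9][CH2-:3].CO/[CH:4]=[CH:1]/C=O`

The bonds to be made are C6-C4 and C3-C1, in the reaction `[CH:6]#[N+:9][CH2-:3].CO/[CH:4]=[CH:1]/C=O>>CO[C@H:4]1[CH:6]=[N:9][CH2:3][C@@H:1]1C=O`. As drawn, from left to right, this step is a 1,3-dipolar cycloaddition of a nitrile ylide to an alkene. On the left, the nitrile ylide has a hydrogen on C6, a triple bond between C6 and N9, and a methylene end at C3; N9 carries the positive formal charge and C3 the negative one. Its partner is an alkene with a double bond between C4 and C1, drawn trans: C4 bears a methoxy group and a hydrogen, C1 a formyl group and a hydrogen. On the right stands one neutral molecule, a cyclic imine whose five-membered ring runs C4, C6, N9, C3, C1. C4-C1 drops to a single bond, the triple bond between C6 and N9 becomes a double bond, and no bond is lost outright. In the product, C4 and C1 are stereocentres, each drawn with a defined configuration. Electronic energies in the gas phase are used throughout; the geometries come from B3LYP-D3(BJ)/def2-SVP and stay the same at both levels; a reaction energy is the difference between the separate, relaxed molecules of the two sides. This step's reaction energy is -57.4 kcal/mol at B3LYP-D3(BJ)/def2-SVP and -65.3 kcal/mol at ωB97M-V/def2-TZVP: the reaction energy shifts by -7.9 kcal/mol. Over 262 counted steps of this class, the median shift is -6.6 kcal/mol, with eight of ten between -7.9 kcal/mol and -5.8 kcal/mol; this step, one of those counted, lies at the lower end of that span. For a further step in this class, take 6.6 kcal/mol off its reaction energy at B3LYP-D3(BJ)/def2-SVP to estimate the one at ωB97M-V/def2-TZVP, allowing 1.3 kcal/mol (how far that span reaches from its median); the margin is on the shift between the two levels alone, not on how accurate either level is. On this step: -57.4 kcal/mol less 6.6 kcal/mol gives -64.0 kcal/mol; the calculation at ωB97M-V/def2-TZVP has -65.3 kcal/mol, 1.3 kcal/mol away, inside the margin.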